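`COC(=O)[C:3]1=[C:5](Cl)[O:4][C:8](=[O:7])[C:6]1=[O:9]>>COC(=O)[C:3]([C:5](Cl)=[O:4])=[C:6]=[O:9].[C-:8]#[O+:7]`

`COC(=O)O[C:5]1=[C:3](C(=O)OC)[C:6](=[O:9])[C:8](=[O:7])[O:4]1>>COC(=O)O[C:5]([C:3](C(=O)OC)=[C:6]=[O:9])=[O:4].[C-:8]#[O+:7]`

Each of the two reactions drawn here, read from left to right, is a loss of carbon monoxide from a furan-2,3-dione to an alpha-oxoketene.

Both the chloro member and the methoxycarbonyloxy member share one core: a five-membered ring with one oxygen atom and one carbon-carbon double bond. Round the ring, C3 is double-bonded to C5, C5 is joined to the ring oxygen O4, O4 to the carbonyl carbon C8, C8 to the carbonyl carbon C6, and C6 back to C3. C8 carries O7, C6 carries O9, and C3 carries a methyl ester group in both reactants.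

Two bonds break in both reactions, O4-C8 and C8-C6. The ring opens, and C8 leaves with O7 as carbon monoxide, its bond to O7 drawn double in the reactant and triple in the product. In the remaining chain, O4-C5 rises to a double bond, C3-C5 drops to a single bond, and C6-C3 rises to a double bond.

The one changed group stands on C5: a chlorine atom in the chloro member, and a methoxycarbonyloxy group, attached through its oxygen, in the methoxycarbonyloxy member. C5 keeps all its neighbours and is directly bonded to O4, one end of the breaking O4-C8 bond. The organic product of each reaction is an open-chain ketene, with C3, C6 and O9 as the ketene unit; C3 also bears the methyl ester group and the new carbonyl group C5-O4, which retains the changed group.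

The geometries come from B3LYP-D3(BJ)/def2-SVP for both levels; both members' barriers are counted from the reactant at its lowest located minimum; gaps of 1.0 kcal/mol or less are left uncalled; electronic energy and the gas phase apply to every barrier here. For the chloro member the barrier at B3LYP-D3(BJ)/def2-SVP is 20.8 kcal/mol, for the methoxycarbonyloxy member it is 22.4 kcal/mol: the chloro member has the lower barrier, by 1.6 kcal/mol. At B3LYP-D3(BJ)/def2-TZVP the calculation gives 18.1 kcal/mol for the chloro member and 19.8 kcal/mol for the methoxycarbonyloxy member, a gap of 1.7 kcal/mol with the chloro member as the lower. The chloro member's barrier moves by -2.7 kcal/mol from B3LYP-D3(BJ)/def2-SVP to B3LYP-D3(BJ)/def2-TZVP, the methoxycarbonyloxy member's by -2.6 kcal/mol; with its sign, as the methoxycarbonyloxy member's barrier less the chloro member's, the gap reads +1.6 kcal/mol and then +1.7 kcal/mol: a move of 0.1 kcal/mol. Taking the counted pairs of the class together, 345 pairs of 238 reactions, the median size of a barrier's move is 3.4 kcal/mol, that of a gap's move 0.2 kcal/mol; 0.7 kcal/mol or less is the move of eight gaps in ten; 196 of the pairs have a gap that is called at B3LYP-D3(BJ)/def2-SVP: at B3LYP-D3(BJ)/def2-TZVP the order is kept in 179 of these, turned round in none and too close to call in 17; this pair is among those counted. Where a further pair of the class comes in, the gap at B3LYP-D3(BJ)/def2-SVP stands for the gap at B3LYP-D3(BJ)/def2-TZVP, give or take 0.7 kcal/mol in eight cases of ten; a single barrier is another matter: its median move, 3.4 kcal/mol, is at least twice the gap's, 0.2 kcal/mol; the 0.7 kcal/mol comes from the spread of the gaps' moves and says nothing of the error of either level. This pair's gap moves by 0.1 kcal/mol, within the allowance of 0.7 kcal/mol; the chloro member has the lower barrier at B3LYP-D3(BJ)/def2-SVP and at B3LYP-D3(BJ)/def2-TZVP alike: the order holds.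

How often such an estimate holds was counted on some computed cases of the class; for further cases it may hold less often.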